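`[BH3-:9][NH3+:7].C[C:1](C)=[N:5]c1c(F)c(F)c(F)c(F)c1F>>[BH2:9][NH2:7].C[CH:1](C)[NH:5]c1c(F)c(F)c(F)c(F)c1F`

`[BH3-:9][NH3+:7].CC[N:5]=[C:1](C)C>>[BH2:9][NH2:7].CC[NH:5][CH:1](C)C`

The two reactions shown share their class: either one, taken from left to right as drawn, is a transfer of two hydrogens from an amine borane to an imine.

Single change between the two structures: the group on N5, a pentafluorophenyl ring in the pentafluorophenyl member and an ethyl group in the ethyl member. Left-hand side of each: the amine borane, with H9 on B9, H7 on N7, a formal minus charge on B9 and a formal plus charge on N7, beside the imine, where C1 and N5 share a double bond and C1 carries two methyl groups. Right-hand side of each: two neutral molecules. One is built from B9 and N7, with no formal charges left. The other is an amine. Bonds for both members, told once: H7-N5 and H9-C1 are new on the right-hand side, and H7-N7 and B9-H9 are gone from it. C1-N5 drops to a single bond. Where the group sits: directly on N5 on both sides, so on an atom whose bonds change. On the left-hand side N5 holds the group and the double bond to C1; on the right-hand side it holds the group, C1 and H7. The five fluorines of the ring stand further off, on the ring carbons beyond the one bonded to N5. The methyl end of the ethyl group also stands further off, beyond its methylene carbon.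

Two reaction energies within 1.0 kcal/mol of each other are too close to call; otherwise the more negative one is named as the lower; the structures of reactants and products were optimised once, at B3LYP-D3(BJ)/def2-SVP, and both levels use them; what is compared throughout is the electronic reaction energy in the gas phase; for both members the reaction energy is taken between the separate, relaxed molecules of the two sides, right-hand side less left-hand side.

For the reaction energy at B3LYP/def2-SVP the calculation returns -28.6 kcal/mol for the pentafluorophenyl member and -25.9 kcal/mol for the ethyl member, so that the pentafluorophenyl member lies 2.7 kcal/mol lower.

The pentafluorophenyl member's reaction energy at B3LYP-D3(BJ)/def2-SVP amounts to -28.9 kcal/mol, the ethyl member's to -26.2 kcal/mol: a difference of 2.7 kcal/mol, and the pentafluorophenyl member lies lower.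

Run the ethyl member's reaction forwards and the pentafluorophenyl member's backwards, on paper: the energy of that exchange is the ethyl member's reaction energy less the pentafluorophenyl member's.

The step from B3LYP/def2-SVP to B3LYP-D3(BJ)/def2-SVP changes the reaction energy of the pentafluorophenyl member by -0.3 kcal/mol and that of the ethyl member by -0.3 kcal/mol; the difference is +2.7 kcal/mol both times: unchanged to the tenth.

For this class the count runs over 151 pairs, which draw on 125 reactions: 0.2 kcal/mol is the median size of a difference's change, 0.3 kcal/mol that of a reaction energy's shift; in eight pairs out of ten the change is 0.7 kcal/mol or less; a lower member can be named at B3LYP/def2-SVP in 97 pairs: at B3LYP-D3(BJ)/def2-SVP the same member is lower in 89, the other in none, and the call is too close in 8; that count includes this pair.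

If the pair is a new one of this class, no correction is applied: the difference at B3LYP/def2-SVP is taken over at B3LYP-D3(BJ)/def2-SVP, and eight times out of ten that misses by 0.7 kcal/mol or less; the lower member stays the lower in 89 of 97 pairs that can be ranked; one reaction energy alone shifts by 0.3 kcal/mol in the median, more than the 0.2 kcal/mol of a difference but short of double; the counts compare one setting with the other and give no verdict on either level.

In this pair the difference is the same to the tenth at both settings, within the rule's 0.7 kcal/mol; and the pentafluorophenyl member keeps the lower reaction energy from B3LYP/def2-SVP to B3LYP-D3(BJ)/def2-SVP.

How often such an estimate holds was counted on some computed cases of the class; for further cases it may hold less often.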